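Start with me at the reactant end of the path, where every bond is still as drawn on the left of the arrow. Here is the whole reaction, with the reacting atoms labelled: `CC(=O)[C:6]#[N+:2][O-:3].CC[C:4](C(F)F)=[O:7]>>CC[C@@:4]1(C(F)F)[O:3][N:2]=[C:6](C(C)=O)[O:7]1`. As drawn, from left to right, this step is a 1,3-dipolar cycloaddition of a nitrile oxide to a carbonyl group.

Take the left-hand partner first. You see C6 joined to N2 by a triple bond, and N2 joined to O3; N2 carries the positive formal charge and O3 the negative one. C6 also bears an acetyl group. Now the right-hand partner: C4 is double-bonded to O7, and it also bears an ethyl group and a difluoromethyl group.

Now go to the right of the arrow and walk round the ring of the product: from C4 to O3, on to N2, on to C6, on to O7 and back to C4. You count five ring atoms. Two new bonds close this ring: C6-O7 forms and O3-C4 forms. O7-C4 drops to a single bond. C6 and N2 are joined there by a double bond, and the product carries no formal charges. The acetyl group stays on C6, and the ethyl and difluoromethyl groups stay on C4.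

Before we walk the path, two words on how things are told. Here the level is B3LYP-D3(BJ)/def2-SVP in the gas phase, energies are told in electronic energy and a barrier is measured from the complex of the two partners, save where something else is named. By bond order is meant the Wiberg bond order in the IAO basis, by charge the IAO charge.

Now put your eye on C6 and O7, and on O3 and C4. Once 1% of the stretch of the path in which the bonds change lies behind, the electronic energy at B3LYP-D3(BJ)/def2-SVP in the gas phase has come to 7.4 kcal/mol above the complex of the two partners; C6-O7 measures 2.38 Å (bond order 0.05), O3-C4 measures 2.47 Å (0.07).

Where does the transition state lie? The transition state lies at 42% of the stretch of the path in which the bonds change. How high does it stand? In the calculation the climb comes out as a 15.7 kcal/mol barrier at B3LYP-D3(BJ)/def2-SVP in the gas phase, in electronic energy, above the complex of the two partners. Next to it stands a 17.0 kcal/mol barrier at ωB97M-V/def2-TZVP//B3LYP-D3(BJ)/def2-SVP in the gas phase, in electronic energy, above the complex of the two partners. Does that make the transition state early or late? Early or late is judged here by the bond orders: on average the two forming bonds have come 30% of their way at the transition state (early under 40%, late over 60%), which makes it early; the place on the way, in per cent of the stretch, is a second measure. The path has a single stage.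

Go on along the path and return to C6-O7 and O3-C4. Once 96% of the stretch of the path in which the bonds change lies behind, the electronic energy at B3LYP-D3(BJ)/def2-SVP in the gas phase has come to 16.9 kcal/mol below the complex of the two partners; C6-O7 measures 1.41 Å (bond order 0.98), O3-C4 measures 1.57 Å (0.83). At 96% of that stretch the path is not yet at its end: the energy there lies 6.8 kcal/mol above the minimum at the product end of the path. For the whole step the calculation gives a reaction energy of -23.7 kcal/mol at B3LYP-D3(BJ)/def2-SVP in the gas phase, in electronic energy, between the minima at the two ends of the path. This step's reaction energy is better taken from ωB97M-V/def2-TZVP, which on the same geometries gives -32.2 kcal/mol.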